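`CS[C:9]1=[C:10](C)[C@H:8]2[O:6][C:4](=O)[C@:3]1(C(F)(F)F)[CH:11]=[CH:2]2>>O=[C:4]=[O:6].CS[c:9]1[c:3](C(F)(F)F)[cH:11][cH:2][cH:8][c:10]1C`

`C[C:10]1=[C:9](C(F)(F)F)[C@@:3]2(C(F)(F)F)[C:4](=O)[O:6][C@@H:8]1[CH:2]=[CH:11]2>>O=[C:4]=[O:6].C[c:10]1[cH:8][cH:2][cH:11][c:3](C(F)(F)F)[c:9]1C(F)(F)F`

The two reactions shown share their class: either one, taken from left to right as drawn, is a retro-Diels-Alder loss of carbon dioxide from the bicyclic adduct of a 2-pyrone and an alkyne.

The single change between the two structures is the group on C9: a methylthio group in the methylthio member, and a trifluoromethyl group in the trifluoromethyl member, where it is the second group of that kind, the other being on C3. The left-hand side of each reaction holds one molecule, a bicycle in which a bridge of C4 and O6, with a carbonyl oxygen on C4, links C3 and C8 across a six-membered carbon ring. The right-hand side holds two molecules: carbon dioxide, made up of C4, O6 and the carbonyl oxygen, and a substituted benzene ring of C3, C9, C10, C8, C2 and C11. Two bonds break, C3-C4 and C8-O6, and no bond forms between atoms that are unbonded on the left. O6-C4 rises to a double bond. C3-C9, C3-C11, C2-C8 and C8-C10, single bonds on the left, gain double-bond character in the benzene ring, and C9-C10 and C11-C2, the double bonds on the left, become ring bonds of that same kind. C9 is an end of neither broken bond: it is bonded directly to C3 and linked to C8 through C10. On the right-hand side the varied group stands on the benzene ring at C9, between C3 and C10.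

Structures are not part of the comparison: reactants and products are the gas-phase ones in both media; for both members the reaction energy is taken between the separate, relaxed molecules of the two sides, right-hand side less left-hand side; reaction energies are ranked with their signs, the more negative being the lower, and not ranked at 1.0 kcal/mol or less apart; the four reaction energies are electronic energies, computed at B3LYP-D3(BJ)/def2-SVP.

The methylthio member's reaction energy in the gas phase amounts to -45.4 kcal/mol, the trifluoromethyl member's to -46.6 kcal/mol: the trifluoromethyl member is lower in reaction energy by 1.2 kcal/mol.

In a conductor-like polarizable continuum model of acetonitrile the reaction energy of the methylthio member is -42.6 kcal/mol and that of the trifluoromethyl member -43.1 kcal/mol: too close to call, the difference being 0.5 kcal/mol.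

Subtracting the methylthio member's reaction energy from the trifluoromethyl member's gives the energy of a formal exchange: the trifluoromethyl member's reaction forwards, the methylthio member's backwards.

On going from the gas phase to the conductor-like model of acetonitrile the reaction energy of the methylthio member shifts by +2.8 kcal/mol, the one of the trifluoromethyl member by +3.5 kcal/mol; that takes the difference from -1.2 kcal/mol to -0.5 kcal/mol: a change of 0.7 kcal/mol.

Within the class (326 counted pairs from 245 reactions), the median shift of a reaction energy is 3.1 kcal/mol in size, the median change of a difference 0.3 kcal/mol; eight in ten differences change by 0.5 kcal/mol or less; a lower member is named in the gas phase in 247 pairs; in the conductor-like model of acetonitrile that member stays lower in 234, gives way in none, and the call is too close in 13; this pair is part of that count.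

In the case of one more pair from this class, carry the difference in the gas phase over unchanged; eight times out of ten the difference in the conductor-like model of acetonitrile lies within 0.5 kcal/mol of that; in 234 of the 247 ranked pairs the lower member stays the same; for a single reaction energy the median shift is 3.1 kcal/mol, two times the difference's 0.3 kcal/mol or more; the accuracy of the continuum model is not what these counts test.

Carried over unchanged, this pair's difference would be off by 0.7 kcal/mol, outside the 0.5 kcal/mol allowed; in the gas phase the lower reaction energy belongs to the trifluoromethyl member; in the conductor-like model of acetonitrile the call is too close.

How often such an estimate holds was counted on some computed cases of the class; for further cases it may hold less often.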